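`F[C:7]([CH:3]=[CH2:1])=[CH2:9].O=C/[CH:6]=[CH:2]/C(F)(F)F`

Notes for later, a one-group comparison. The diene `[CH2:1]=[CH:3][C:7](=[CH2:9])F` is shared by both members: fluorine sits on C7, and its two ends are C1 and C9. The other molecule has an aldehyde group on C6 and the varied group on C2, with C2 and C6 joined by the double bond. In `O=C/[CH:6]=[CH:2]/C(F)(F)F` that group is trifluoromethyl, and in `O=C/[CH:6]=[CH:2]/Cl` it is chloro. C1-C2 and C9-C6 are the two bonds that form, so a six-membered ring closes. In the same step C3-C7 rises to a double bond, while C1-C3, C7-C9 and C2-C6 drop to single bonds. The varied group therefore stands directly on an atom that gains a bond. Both members go through an exo transition state with a ring of six reacting atoms, and with the aldehyde's carbonyl group s-cis to the C2-C6 double bond.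

The forecaster reasoned that the barrier would turn mainly on how low the accepting orbital of the aldehyde molecule would lie and how large its lobe on C2 would be. The trifluoromethyl group was thought to pull density out of the double bond, with no lone pair to push back. The chloro group should also withdraw inductively, but its lone pairs should donate into the alkene and partly fill C2. The forecaster expected the extra size of the trifluoromethyl group to take back some of that advantage, but it should not overturn it. The forecaster concluded that the trifluoromethyl member would have the lower barrier.

First the convention: what follows is electronic energy at ωB97M-V/def2-TZVP on geometries from B3LYP-D3(BJ)/def2-SVP in the gas phase wherever nothing else is named, with each barrier counted from the separated molecules. Concerning the direction of the effect, the blind forecast that the trifluoromethyl member would have the lower barrier holds: the barrier in electronic energy above the separated molecules at ωB97M-V/def2-TZVP//B3LYP-D3(BJ)/def2-SVP in the gas phase for the chloro member, 20.4 kcal/mol, is higher than that for the trifluoromethyl member, 15.7 kcal/mol. As for the size of the gap, the blind forecast of 1.5 kcal/mol for the gap by which the trifluoromethyl member would lie below the other, both barriers taken in electronic energy above the separated molecules at ωB97M-V/def2-TZVP//B3LYP-D3(BJ)/def2-SVP in the gas phase, came out 3.2 kcal/mol too small. Read as one move from the trifluoromethyl member to the chloro member, the barrier in electronic energy above the separated molecules at ωB97M-V/def2-TZVP//B3LYP-D3(BJ)/def2-SVP in the gas phase of the chloro member lies 4.7 kcal/mol above that of the trifluoromethyl member.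

Now the transition states, with C1-C2, the bond that reaches the changed atom, and then C9-C6. For what comes next, the charges are IAO charges and the bond orders are of Wiberg's kind, in the IAO basis, at B3LYP-D3(BJ)/def2-SVP. C1-C2 is further along than C9-C6 at the transition state of the trifluoromethyl member, and at the transition state of the chloro member, C1-C2 is further along than C9-C6. The two members are about the same in the share of its change in bond order that C1-C2 has made, the share of its change in bond order that C9-C6 has made, the charge on C1, the charge on C9 and the charge on C6, all at the transition state. On C2 itself, the charge on C2 at the transition state of the chloro member, -0.11 e, is more positive than that at the transition state of the trifluoromethyl member, -0.16 e. For the position along the path, the transition state is early in both members.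

Then where the step ends: the reaction energy in electronic energy between the separate, relaxed molecules of the two sides at ωB97M-V/def2-TZVP//B3LYP-D3(BJ)/def2-SVP in the gas phase for the trifluoromethyl member, -49.4 kcal/mol, is lower than that for the chloro member, -47.1 kcal/mol. One more pair of barriers belongs beside the first. The barrier in electronic energy above the separated molecules at B3LYP-D3(BJ)/def2-SVP in the gas phase for the chloro member, 13.5 kcal/mol, is higher than that for the trifluoromethyl member, 8.2 kcal/mol.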